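Bonds to make, read off `CC(C)[C:3]([C:2](C)=[O:6])=[C:5]=[O:7].[CH2:1]=[O:8]>>CC(C)[C:3]1=[C:2](C)[O:6][CH2:1][O:8][C:5]1=[O:7]`: O6-C1 and C5-O8. The step drawn here, read from left to right, is a [4+2] cycloaddition of an alpha-oxoketene with a carbonyl compound to a 1,3-dioxin-4-one. No bond breaks outright in the drawing; the rest of the change lies in bond orders between atoms that stay joined.

The ketene partner has C5 double-bonded to both C3 and O7. C3 also carries an isopropyl group and an acetyl group, whose carbonyl carbon C2 holds a methyl group and is double-bonded to O6. The other partner is formaldehyde: C1 bears two hydrogens and is double-bonded to O8.

O6 bonds to C1 and O8 bonds to C5. O6-C2 drops to a single bond, C1-O8 drops to a single bond, and C3-C5 drops to a single bond, while C2-C3 rises to a double bond.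

The product has a new six-membered ring of C1, O6, C2, C3, C5 and O8. In it, C1 is a methylene between two oxygens, C5 is a ring carbonyl carbon bearing O7, C2 bears the methyl group and C3 the isopropyl group.

B3LYP-D3(BJ)/def2-SVP, gas phase, for energies, geometries and harmonic frequencies alike; in this class two molecules meet at the saddle point, and both barriers count from the separated molecules. At absolute zero the vibrations still hold energy, the zero-point energy; its change up to the saddle point corrects the electronic barrier. In electronic energy the barrier is 3.2 kcal/mol, with zero-point energy 5.8 kcal/mol: this step's correction comes to +2.6 kcal/mol. 86 steps of the class are counted: their median correction is +1.9 kcal/mol, and four of five run from +1.5 kcal/mol to +2.5 kcal/mol; this step's correction lies over that range. Adding 1.9 kcal/mol to the electronic barrier of each of these steps gave the one with zero-point energy to within 0.6 kcal/mol in at least four cases in five: the margin to keep. Here: 5.1 kcal/mol by the sum, 5.8 kcal/mol by the calculation: 0.7 kcal/mol apart, outside the margin.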